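`[CH:2]#[N+:7][S-:5].CCO[CH:9]=[C:3](C)C>>CCO[C@H:9]1[CH:2]=[N:7][S:5][C:3]1(C)C`

`C[C:2]#[N+:7][S-:5].CCO[CH:9]=[C:3](C)C>>CCO[C@@H:9]1[C:2](C)=[N:7][S:5][C:3]1(C)C`

Read from left to right, both reactions drawn here are of one class: each is a 1,3-dipolar cycloaddition of a nitrile sulfide to an alkene.

The single change between the two structures is the group on C2: a hydrogen atom in the hydrogen member, a methyl group in the methyl member. This group stands directly on a reacting atom, as C2 takes up a new bond to C9. Each nitrile sulfide is a chain of three atoms, C2, N7 and S5, drawn with a triple bond between C2 and N7, a positive charge on N7 and a negative charge on S5. The alkene partner is the same in both members, an enol ether: C9 bears an ethoxy group and a hydrogen atom, C3 bears two methyl groups, and C9-C3 is the double bond. Two bonds form in both members: C2-C9 links the carbon end of the nitrile sulfide to the oxygen-bearing alkene carbon, and S5-C3 links its sulfur end to the carbon with the two methyl groups. No bond is drawn as breaking. C9-C3 drops to a single bond, and C2-N7 is drawn as a double bond in the products. Each product is a dihydroisothiazole, a five-membered ring of three carbons, one nitrogen and one sulfur. The ethoxy group stays on C9, and the two methyl groups stay on C3.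

A barrier means, for both members, the height above the separated molecules; both kinds of energy are asked on one set of geometries, optimised at B3LYP-D3(BJ)/def2-SVP, with the harmonic frequencies from there; the level B3LYP-D3(BJ)/def2-SVP and the gas phase hold for every barrier here; no lower barrier is named where the two lie within 1.0 kcal/mol; for the free energies every molecule counts as an ideal gas at 1 atm and 298.15 K; from two separated molecules a barrier in free energy also counts the free motion that is lost when the two move as one at the saddle point, which the electronic energy leaves out. In electronic energy the barrier is 9.9 kcal/mol for the hydrogen member and 9.8 kcal/mol for the methyl member, a gap of 0.1 kcal/mol: too close to call. The hydrogen member's barrier stands at 21.2 kcal/mol and the methyl member's at 23.1 kcal/mol in free energy; the gap is 1.9 kcal/mol, and the lower barrier is the hydrogen member's. From electronic energy to free energy the hydrogen member's barrier moves by +11.3 kcal/mol and the methyl member's by +13.3 kcal/mol: the gap (the methyl member's barrier less the hydrogen member's) goes from -0.1 kcal/mol to +1.9 kcal/mol and so moves by 2.0 kcal/mol. Taking the counted pairs of the class together, 522 pairs of 364 reactions, barriers move by 13.0 kcal/mol in the median, gaps by 0.5 kcal/mol, each taken without its sign; in eight of ten pairs the gap moves by 1.0 kcal/mol at most; where the gap is called in electronic energy, in 284 pairs, the order holds in free energy in 229, turns in 1 and is too close to call in 54; this pair is one of those counted. If a further pair of this class is in question, the gap in electronic energy stands for the gap in free energy, give or take 1.0 kcal/mol in eight cases of ten; a barrier by itself moves by 13.0 kcal/mol in the median, at least twice as far as a gap (0.5 kcal/mol); what is counted is how the change of the kind of energy carries through a pair, not the error of the harmonic treatment. Worked on this pair: a move of 2.0 kcal/mol, beyond the 1.0 kcal/mol that eight of ten keep; too close to call in electronic energy, the pair's order is called in free energy: the hydrogen member has the lower barrier.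

How often such an estimate holds was counted on some computed cases of the class; for further cases it may hold less often.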